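`C[C:6](=[CH2:8])[C:3](C)=[C:7](N)N`

Here is a step with two amino groups on C7, a methyl group on C3, a methyl group on C6 and two hydrogens on the end carbon C8: `C[C:6](=[CH2:8])[C:3](C)=[C:7](N)N>>C[C:6]1=[C:3](C)[C:7](N)(N)[CH2:8]1`. What changes in this step is this: a carbon-carbon bond forms, a carbon-carbon single bond becomes a double bond and two carbon-carbon double bonds become single bonds; the class of this step holds steps that start from one molecule, taken from a public data set and computed anew, that share one pattern of such changes with it. Membership goes by the changing bonds and by which of them share an atom, not by what else the molecule bears; the largest member has 10 non-hydrogen atoms.

What is the reactant? It is an open-chain diene, four carbons in a row in the order C7, C3, C6, C8, with double bonds at C3-C7 and C6-C8 and a single bond at C3-C6 between them. You can see that the two ends of this chain differ: C7 carries the two amino groups and no hydrogen, while C8 is a bare methylene. Which atoms have to meet? The two ends of the chain, so the new bond is C7-C8. What becomes of the bonds between those ends? C3-C7 drops to a single bond, C6-C8 drops to a single bond, and C3-C6 rises to a double bond. Reactant and product are isomers, with no atom gained or lost. What do you get? A cyclobutene: a ring of four carbons, new in the product, in which C3 and C6 each bear a methyl group on the ring double bond, C7 is a saturated carbon with two amino groups, and C8 is a ring methylene.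

On geometries from B3LYP-D3(BJ)/def2-SVP throughout: electronic energies in the gas phase, with barriers from the minimum at the reactant end of the path. From B3LYP/def2-SVP to B3LYP-D3(BJ)/def2-SVP this step's barrier goes from 41.5 kcal/mol to 41.7 kcal/mol: by +0.2 kcal/mol. Over 388 steps of the class, computed alike, that change has a median of -0.5 kcal/mol; its middle eight tenths run from -1.2 kcal/mol to +0.1 kcal/mol: this step lies over the upper end of that span. A small median move, -0.5 kcal/mol: the allowance is what to mind; the barrier at B3LYP-D3(BJ)/def2-SVP of a next step computed alike is estimated by its barrier at B3LYP/def2-SVP with the class's median added, give or take 0.7 kcal/mol: the sum lay that near in eight of ten or more of the steps counted. With nothing added this step's barriers at B3LYP/def2-SVP and at B3LYP-D3(BJ)/def2-SVP lie 0.2 kcal/mol apart; the class's median added gives a sum of 41.0 kcal/mol, 0.7 kcal/mol away: within the allowance; here the barrier at B3LYP/def2-SVP taken as it is lies nearer than the sum; the allowance is the longer of the span's two sides from the median, so a step beyond the end nearer the median can still lie within the allowance. This step is one of the 388 steps counted.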